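The forecaster's first thought on seeing the structures was that the molecule with two oxygens in a row should be highly reactive. The step as drawn is `[CH2:1]=[O+:4][O-:7].c1cc([CH:9]=[CH2:6])cs1>>c1cc([C@@H:9]2[CH2:1][O:4][O:7][CH2:6]2)cs1`. As drawn, from left to right, this step is a 1,3-dipolar cycloaddition of a carbonyl oxide to an alkene. Partner A is `[CH2:1]=[O+:4][O-:7]`, which bears C1, O4 and O7, and partner B is `[CH2:6]=[CH:9]c1ccsc1`, which bears C6 and C9.

Reading the labels, C1 is a methylene carbon double-bonded to the positively charged O4, and O7 is the negatively charged terminal oxygen attached to O4. In partner B the vinyl group is attached to the thiophene ring through C9, and C6 is its terminal methylene carbon. Two bonds form, C1-C9 and O7-C6, so a five-membered ring closes that holds C1, O4, O7, C6 and C9. In that ring C1-O4 and C9-C6 each drop to a single bond, and the thiophene ring remains attached at C9.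

The forecaster reasoned that a highly reactive dipole and a strongly exothermic reaction would leave bond formation only beginning at the transition state. That transition state should therefore be early. For the two lengths, the forecaster argued from where charge should lie. It reasoned that C1 should be the electrophilic end of partner A and that O7 should be its nucleophilic end. It reasoned that C9 could best stabilise developing positive character through the thiophene ring and that C6 would be the more nucleophilic alkene carbon. From this it expected the C1-C9 bond to be somewhat more advanced at the transition state than O7-C6. It expected the carbon-carbon distance to be the shorter of the two, with the oxygen-carbon distance the longer. The forecaster reasoned about the barrier last. It judged that so reactive a dipole should face a low barrier in electronic energy. It reasoned that the lost rotational and translational freedom would add to this in free energy, counted from the complex of the two partners. It thought that the binding already present in that complex would limit that addition.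

What does the calculation find at the saddle point? The exo transition state has a single imaginary frequency of 227i cm-1. Along the forming carbon-carbon contact the optimised structure shows a C1-C9 distance of 2.45 Å at the transition state. The forecast of 2.22 Å for C1-C9 is 0.23 Å shorter than the calculated value. The oxygen end of the new ring comes next, with an O7-C6 distance of 2.31 Å. The forecast of 2.32 Å for O7-C6 is 0.01 Å longer than the calculated value and counts as a hit. The expectation that the carbon-carbon distance would be the shorter of the two does not hold. Toward the product the same two contacts arrive at a C1-C9 distance of 1.56 Å at the product end of the path and an O7-C6 distance of 1.42 Å. The motion across the saddle point divides between the two contacts: C1-C9 makes up 56% of the stretching of the two forming bonds in the imaginary mode, and O7-C6 makes up 44% of the stretching of the two forming bonds in the imaginary mode.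

Bond orders and charges enter from here on, and their terms need fixing: by bond order is meant the Wiberg bond order in the IAO basis, by charge the IAO charge, at B3LYP-D3(BJ)/def2-SVP. The two new contacts at the saddle point carry C1-C9 with a bond order of 0.21 at the transition state and O7-C6 with a bond order of 0.23. The two drawn double bonds of the partners, in the same structure, stand at C1-O4 with a bond order of 1.43 and C9-C6 with a bond order of 1.65. The two forming bonds have made 22% of their change in bond order on average, with a synchronicity of 0.97 at the transition state. As to where the saddle point lies on the path, the blind forecast that the transition state would be early holds: the transition state is early.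

The frontier orbitals offer a second view of the encounter. Partner A has the HOMO of partner A at -6.7 eV at B3LYP-D3(BJ)/def2-SVP and the LUMO of partner A at -2.6 eV at B3LYP-D3(BJ)/def2-SVP. Partner B has the HOMO of partner B at -6.1 eV at B3LYP-D3(BJ)/def2-SVP and the LUMO of partner B at -0.9 eV at B3LYP-D3(BJ)/def2-SVP. The gap from the HOMO of partner A to the LUMO of partner B at B3LYP-D3(BJ)/def2-SVP, 5.9 eV, is larger than the gap from the HOMO of partner B to the LUMO of partner A at B3LYP-D3(BJ)/def2-SVP, 3.6 eV. Charge across the saddle point can be followed as well. Partner B has given up 0.04 e of charge at the transition state, and partner A has taken up 0.04 e of charge at the transition state. The terminal carbon of the vinyl group shows a charge of -0.30 e on C6 at the reactant end of the path and then a charge of -0.20 e on C6 at the transition state. Its oxygen partner shows a charge of -0.43 e on O7 at the reactant end of the path and then a charge of -0.39 e on O7 at the transition state.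

That leaves the energies. Barriers are counted from the complex of the two partners; unless something else is named they are given in free energy (low modes after Grimme, 1 atm), in the gas phase, at ωB97M-V/def2-TZVP//B3LYP-D3(BJ)/def2-SVP. Over the step as a whole the calculation arrives at a -55.5 kcal/mol reaction energy in free energy (low modes after Grimme, 1 atm) between the minima at the two ends of the path at ωB97M-V/def2-TZVP//B3LYP-D3(BJ)/def2-SVP in the gas phase. Two further figures bring in the surroundings. Going from the gas phase to the SMD (solvation model based on density) continuum model of toluene at B3LYP-D3(BJ)/def2-SVP, in electronic energy, raises the barrier, counted from the separated molecules, by 1.1 kcal/mol. Going from the gas phase to the SMD (solvation model based on density) continuum model of acetonitrile at B3LYP-D3(BJ)/def2-SVP, in electronic energy, raises the barrier, counted from the separated molecules, by 2.6 kcal/mol. The height of the climb is the last question. Keeping the structures of the saddle point and of the minima on both sides as B3LYP-D3(BJ)/def2-SVP gave them, the barrier in free energy (low modes after Grimme, 1 atm) above the complex of the two partners in the gas phase is 5.1 kcal/mol at B3LYP-D3(BJ)/def2-SVP, 6.3 kcal/mol at M06-2X/6-311+G(d,p), 6.3 kcal/mol at M06-2X/6-31G(d), 6.9 kcal/mol at M06-2X/def2-TZVP and 5.7 kcal/mol at ωB97M-V/def2-TZVP. The blind forecast of 9.5 kcal/mol for the barrier in free energy (low modes after Grimme, 1 atm) above the complex of the two partners at ωB97M-V/def2-TZVP//B3LYP-D3(BJ)/def2-SVP in the gas phase lies 3.8 kcal/mol over the calculated value.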